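How high is the barrier for this turn? I go to the drawing. `c1ccccc1-c1n(c2c(c1/C=[C:5](\[F:1])[C:7]([N:4]1[CH2:2]c3cc(OC)c(cc3C[CH2:3]1)OC)=[O:6])cccn2)C` I read the moving part: C7-N4, the link from the carbonyl carbon C7 to the ring nitrogen N4. No bond forms or breaks: this is a turn around the carbon-nitrogen bond in a tertiary amide. N4 sits in a ring fused to a benzene ring with methoxy groups, and C2 and C3 are its ring neighbours. C5 carries F1 and a double bond leading to the fused heteroaromatic group. Both geometries and energies come from the neural network potential OrbMol v2.

The forecaster saw a note on the starting form, the drawing and the kind of step, and no number. It reasoned that the nitrogen lone pair fed the carbonyl and that turning C7-N4 broke this overlap, leaving N4 pyramidal at the saddle with the ring plane roughly perpendicular to the amide plane. It took a simple tertiary amide in the gas phase as its baseline. It judged that F1 made the carbonyl hungrier for the lone pair and pushed the barrier up a little, while the vinyl group competed only weakly. It thought the tied-back ring methylenes added little strain to the ground state. It reasoned that the end states differed only in which methylene faced O6, and that both methylenes were remote from the large heteroaromatic part, leaving the two forms almost equal in energy. At the saddle it pictured C7-N4 losing its double-bond character and stretching.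

Gas-phase electronic energy is meant, measured from the starting minimum. I find a saddle point 16.0 kcal/mol above the start. The path started from one initial conformer. For the barrier the guess came to 16.5 kcal/mol, 0.5 kcal/mol too high. Counted from the start, the final form is 2.9 kcal/mol higher. I add 13.1 kcal/mol for the reverse step. On the end minus the start the forecaster said 0.2 kcal/mol, which is 2.7 kcal/mol too low. In the form it leaves C2 stands on the side of O6, and in the form it reaches C3 does.

Now I walk through the atoms. The dihedral angle O6-C7-N4-C2 reads 63° in the transition structure, against about 5° in the form it leaves and about 155° in the form it reaches. The torsion angle O6-C7-N4-C3 moves from about -160° through -60° at the transition state to about -5°. At the transition state C2 and C3 straddle the carbonyl plane and lean toward O6. In the form it leaves C7-N4 is 1.36 Å, at the saddle point 1.43 Å, in the form it reaches 1.36 Å. For the axis at the transition state the forecast was 1.44 Å, 0.01 Å too long. The sum of the three bond angles at N4 moves from 358° through about 330° at the transition state to 357°. C7-O6 is 1.22 Å in the form it leaves, 1.21 Å at the saddle and 1.22 Å in the form it reaches. C7-C5 measures 1.49 Å at the saddle, against 1.50 Å in the form it leaves and 1.50 Å in the form it reaches. The group joined through C7-C5 turns as well. The departure from flat about C7-C5 runs from about 35° through about 0° at the transition state to about 35°. OrbMol v2 mimics ωB97M-V/def2-TZVPD. I close with a limit. Just one of the two ways over the top was followed.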